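`c12ccccc1sc(n2)SC[C:5]([O-:7])=O.c1([CH2:1][Br:8])ccc(F)cc1`

I have two bonds to deal with, O7-C1 and C1-Br8, and I write the step out here: `c12ccccc1sc(n2)SC[C:5]([O-:7])=O.c1([CH2:1][Br:8])ccc(F)cc1>>c1ccc2sc(nc2c1)SC[C:5](=O)[O:7][CH2:1]c1ccc(cc1)F.[Br-:8]`. O7-C1 forms. C1-Br8 breaks. The step is a displacement of halide from an alkyl halide by a carboxylate.

Now I look at what sits on each reacting atom. O7 carries the formal negative charge of the substrate, and it is bonded to C5. C5 also bears a doubly bonded oxygen and a methylene group. That methylene holds a sulfur, and the sulfur sits on a fused ring system with a nitrogen and a second sulfur in it. I note that group and move on. In the fluorobenzyl bromide, C1 is a methylene carbon joined to a benzene ring and to Br8. Fluorine stands para to C1 on that ring. The product is an ester with O7 between C5 and C1, and bromide stands alone as an anion.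

I take the open questions one at a time. How long are the two bonds at the saddle point? I begin with the bond that breaks, and I find C1-Br8 of length 1.99 Å at the reactant end of the path. The saddle point shows an O7-C1 separation of 2.07 Å and C1-Br8 at 2.46 Å at the transition state. The new bond in the product comes in with O7-C1 measuring 1.45 Å at the product end.

How far has each bond changed at the transition state? Bond orders (Wiberg) and charges were taken from GFN2-xTB. I read a bond order of 0.27 for O7-C1 in the transition structure and a bond order of 0.52 for C1-Br8. O7 has a second bond, the one to C5, and I check that one too. The calculation finds a bond order of 1.43 for C5-O7.

Which partner gives up charge, and which one takes it? The substrate has given up charge at the transition state, and the fluorobenzyl bromide has taken up charge at the saddle point.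

Last question: how high does the barrier lie? For this height, gas-phase electronic energy is meant, measured from the complex of the two partners, if nothing else is said. The coordinates and energies stem from OrbMol v2 (a neural network potential). The calculation gives this step an 11.7 kcal/mol barrier. The barrier is that of a single initial conformer. The potential aims to copy ωB97M-V/def2-TZVPD.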